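Reading the bonds that change off the drawing: `C[C:9]1(C)C[C:6]1(N)[O:8][C:4](=O)O>>C[C:9](C)(C[C:6](N)=[O:8])[C:4](=O)O`. The starting material is a cyclopropane with a geminal dimethyl carbon, a methylene, and a carbon that bears an amino group and a carbonic acid monoester oxygen. The product is an open chain with a primary amide at one end and a carboxylic acid on the dimethyl carbon. C9-C4 forms, while C6-C9 and C4-O8 break.

In e, and in the order reactant end of the path, transition state, product end, the labelled atoms bear these IAO charges, at B3LYP-D3(BJ)/def2-SVP: C9 0.02, -0.12, 0.02; C6 0.29, 0.43, 0.44; O8 -0.34, -0.39, -0.49; C4 0.67, 0.59, 0.53.

C9 is the ring carbon with the two methyl groups, and in the product it holds the carboxylic acid group. In the calculation, C9 is more negative at the transition state than at either end of the path: by 0.14 e than at the reactant end, by 0.14 e than at the product end. C6 is the ring carbon with the amino group and the ester oxygen on it, and it ends as the amide carbonyl carbon; on the way to the transition state C6 has become more positive by 0.14 e: the largest such shift among the labelled atoms.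

Once more in the order reactant end of the path, transition state, product end, the bonds that change have these Wiberg orders (IAO basis, at B3LYP-D3(BJ)/def2-SVP): C9-C4 0.00, 0.32, 0.92; C6-C9 0.91, 0.27, 0.00; C4-O8 1.09, 0.78, 0.02; C6-O8 0.85, 1.05, 1.70.

C6-C9 is the ring bond between the dimethyl carbon and the amino carbon, and C4-O8 is the bond from the carboxyl carbon to the ester oxygen. By the computed orders, among the bonds that form or break the one furthest along at the transition state is C6-C9, which breaks, at 70% of its change in bond order; the one least far along is C4-O8, which breaks, at 29%.

C9-C4 makes up 73% of the stretching of the three forming and breaking bonds in the transition state's imaginary mode (497i cm-1): the largest share.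

Added up over the changing bonds that end at one atom, the Wiberg orders at the reactant end of the path, at the transition state and at the product end come to: C9 (C9-C4 and C6-C9): 0.91, 0.59, 0.92, lowest at the transition state; C6 (C6-C9 and C6-O8): 1.76, 1.32, 1.70, lowest at the transition state.

Of every 100 labelled atoms, in the steps computed for this set as this one was, that have two or more changing bonds and are more negative at the transition state than at either end of the path, the sum of these bonds' orders is lowest at the transition state, by 0.10 or more against both ends, in 95, neither lowest nor highest by that much in 5, and highest in 0; C9 is one of the 95 with the lowest sum at the transition state.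

For the migration of the carboxyl group from O8 to C9, through a ring of four reacting atoms at the transition state, the calculation finds a barrier of 57.0 kcal/mol in electronic energy above the minimum at the reactant end of the path at ωB97M-V/def2-TZVP//B3LYP-D3(BJ)/def2-SVP in the gas phase.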